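What can be trusted before any calculation is the drawing. Diazomethane, `[CH2:5]=[N+:1]=[N-:9]`, adds across a triple bond, and the ethyl member is drawn as `[CH2:5]=[N+:1]=[N-:9].CC[C:6]#[C:4]C>>CC[C:6]1=[C:4](C)[N:9]=[N:1][CH2:5]1`. C5 of the dipole joins C6, N9 joins C4, and a ring of five atoms closes. Two new bonds form, C5-C6 and N9-C4, while C6-C4 goes from triple to double and C5-N1 from double to single as drawn. C4 carries a methyl group in both members. C6 carries the group that differs: ethyl in one member, and in the other an oxygen bonded straight to C6, as in `CC#COC`. The one change stands on an atom that gains a bond.

What would one predict from that alone? The forecaster reasoned that the oxygen would polarize the triple bond. It argued that the nucleophilic carbon of the dipole would then attack the very carbon that wants it. The ethyl member should have no such polarization, and the forecaster thought that both bonds would have to develop together. A polarized transition state should be reached more easily, and the forecaster concluded that the methoxy member would have the lower barrier. It also guessed a size for the gap.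

Here the level is ωB97M-V/def2-TZVP//B3LYP-D3(BJ)/def2-SVP in the gas phase, energies are told in electronic energy and a barrier is measured from the separated molecules, save where something else is named. On the direction, the blind forecast that the methoxy member would have the lower barrier holds: the barrier in electronic energy above the separated molecules at ωB97M-V/def2-TZVP//B3LYP-D3(BJ)/def2-SVP in the gas phase for the methoxy member, 16.3 kcal/mol, is lower than that for the ethyl member, 19.5 kcal/mol. How wide is the gap? The barrier in electronic energy above the separated molecules at ωB97M-V/def2-TZVP//B3LYP-D3(BJ)/def2-SVP in the gas phase of the methoxy member lies 3.2 kcal/mol below that of the ethyl member. The blind forecast of 3.0 kcal/mol for the gap by which the methoxy member would lie below the other, both barriers taken in electronic energy above the separated molecules at ωB97M-V/def2-TZVP//B3LYP-D3(BJ)/def2-SVP in the gas phase, came out 0.2 kcal/mol too small, which counts as a hit.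

A sceptic next asks what the geometry's own method gives for the same pair. The barrier in electronic energy above the separated molecules at B3LYP-D3(BJ)/def2-SVP in the gas phase for the methoxy member, 13.6 kcal/mol, is lower than that for the ethyl member, 16.2 kcal/mol. Where does each step end? The reaction energy in electronic energy between the separate, relaxed molecules of the two sides at ωB97M-V/def2-TZVP//B3LYP-D3(BJ)/def2-SVP in the gas phase for the ethyl member, -55.7 kcal/mol, is higher than that for the methoxy member, -63.8 kcal/mol.

An energy gap leaves the structures of the saddle points still to be examined. In both members the reacting atoms form a ring of five atoms there. How far has each new bond come? The bond orders are of Wiberg's kind, in the IAO basis, at B3LYP-D3(BJ)/def2-SVP. The two members are about the same in the share of its change in bond order that C5-C6 has made and the share of its change in bond order that N9-C4 has made, all at the transition state. The transition state is early in both members.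

Lengths come next, one bond at a time. The changed group stands on C6. The next bond to ask about is C5-C6. How long is it at each saddle point? C5-C6 at the transition state of the methoxy member, 2.18 Å, is shorter than that bond at the transition state of the ethyl member, 2.24 Å. And the other new bond, N9-C4, which closes on the carbon bearing the methyl group? N9-C4 at the transition state of the ethyl member, 2.36 Å, is shorter than that bond at the transition state of the methoxy member, 2.50 Å.

Does the N9-C4 distance at the transition state go along with the barrier here?

In this pair the lower barrier in electronic energy above the separated molecules at ωB97M-V/def2-TZVP//B3LYP-D3(BJ)/def2-SVP in the gas phase goes with the longer N9-C4 distance at the transition state.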